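I start with the bonds of this step: `CC(C)C[C:3]1([C:6](=[O:7])[N-:9][Cl:2])CC1>>CC(C)C[C:3]1([N:9]=[C:6]=[O:7])CC1.[Cl-:2]`. C3-N9 forms. C3-C6 breaks. N9-Cl2 breaks. That is my list of drawn changes, and I commit to it. C6-N9 rises to a double bond. The drawn reactant holds a three-membered ring, and C3 is one of its atoms. C3 also carries the branched alkyl chain, and that chain stays put. N9 bears the chlorine and the formal negative charge. On the product side, N9 sits on C3, C6 sits between N9 and O7, and chloride stands alone.

As drawn, from left to right, this step is a Hofmann rearrangement of an N-haloamide anion to an isocyanate and a halide ion.

Now the open questions. Which number do I call the barrier of this saddle point? How far does it move when I change the kind of energy? How far when I change the level? What does the medium do?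

I need a convention before any number. Unless the sentence names something else, read every energy as electronic energy at ωB97M-V/def2-TZVP on geometries from B3LYP-D3(BJ)/ma-def2-SVP (with p functions on hydrogen) in a conductor-like polarizable continuum model of water and every barrier as measured from the reactant at its lowest located minimum; the geometries were optimised in that medium too.

I begin with the bare electronic energy, and the calculation has a barrier of 20.1 kcal/mol in electronic energy above the reactant at its lowest located minimum at ωB97M-V/def2-TZVP//B3LYP-D3(BJ)/ma-def2-SVP (with p functions on hydrogen) in a conductor-like polarizable continuum model of water. Zero-point energy is my next step, and there I write a barrier of 18.5 kcal/mol in electronic energy with zero-point energy above the reactant at its lowest located minimum at ωB97M-V/def2-TZVP//B3LYP-D3(BJ)/ma-def2-SVP (with p functions on hydrogen) in a conductor-like polarizable continuum model of water. Enthalpy comes after that, with a barrier of 18.7 kcal/mol in enthalpy above the reactant at its lowest located minimum at ωB97M-V/def2-TZVP//B3LYP-D3(BJ)/ma-def2-SVP (with p functions on hydrogen) in a conductor-like polarizable continuum model of water.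

The free energy of activation is the free-energy gap between the saddle point and the reactant, the quantity that enters the rate constant of the step. For this step I have a barrier of 17.9 kcal/mol in free energy (harmonic, 1 atm) above the reactant at its lowest located minimum at ωB97M-V/def2-TZVP//B3LYP-D3(BJ)/ma-def2-SVP (with p functions on hydrogen) in a conductor-like polarizable continuum model of water. I switch the treatment of the low modes and note a barrier of 18.0 kcal/mol in free energy (low modes after Grimme, 1 atm) above the reactant at its lowest located minimum at ωB97M-V/def2-TZVP//B3LYP-D3(BJ)/ma-def2-SVP (with p functions on hydrogen) in a conductor-like polarizable continuum model of water.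

The standard state is my next switch, and I try it with both treatments. One entry is a barrier of 17.9 kcal/mol in free energy (harmonic, 1 M) above the reactant at its lowest located minimum at ωB97M-V/def2-TZVP//B3LYP-D3(BJ)/ma-def2-SVP (with p functions on hydrogen) in a conductor-like polarizable continuum model of water. The other entry is a barrier of 18.0 kcal/mol in free energy (low modes after Grimme, 1 M) above the reactant at its lowest located minimum at ωB97M-V/def2-TZVP//B3LYP-D3(BJ)/ma-def2-SVP (with p functions on hydrogen) in a conductor-like polarizable continuum model of water.

Now I hold the structures still and vary the level alone. One set of structures, the saddle point and the minima on both sides as optimised at B3LYP-D3(BJ)/ma-def2-SVP (with p functions on hydrogen), gives a barrier in electronic energy above the reactant at its lowest located minimum in a conductor-like polarizable continuum model of water of 12.9 kcal/mol at B3LYP-D3(BJ)/ma-def2-SVP (with p functions on hydrogen), 14.9 kcal/mol at B3LYP-D3(BJ)/def2-TZVP, 18.3 kcal/mol at PBE0-D3(BJ)/def2-TZVP, 19.2 kcal/mol at ωB97X-D/def2-TZVP and 20.1 kcal/mol at ωB97M-V/def2-TZVP.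

The surroundings remain, and I take three settings in turn. For the first, the barrier, counted from the reactant at its lowest located minimum, falls by 5.8 kcal/mol on the way from the gas phase into a conductor-like polarizable continuum model of dichloromethane, at B3LYP-D3(BJ)/ma-def2-SVP (with p functions on hydrogen), both on the geometries optimised in a conductor-like polarizable continuum model of water, in electronic energy. For the second, the barrier, counted from the reactant at its lowest located minimum, falls by 6.7 kcal/mol on the way from the gas phase into a conductor-like polarizable continuum model of acetonitrile, at B3LYP-D3(BJ)/ma-def2-SVP (with p functions on hydrogen), both on the geometries optimised in a conductor-like polarizable continuum model of water, in electronic energy. For the third, the barrier, counted from the reactant at its lowest located minimum, falls by 6.9 kcal/mol on the way from the gas phase into a conductor-like polarizable continuum model of water, at B3LYP-D3(BJ)/ma-def2-SVP (with p functions on hydrogen), both on the geometries optimised in a conductor-like polarizable continuum model of water, in electronic energy.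

Now I go to the far end of the path. The path ends on a -46.7 kcal/mol reaction energy in electronic energy between the minima at the two ends of the path at B3LYP-D3(BJ)/ma-def2-SVP (with p functions on hydrogen) in a conductor-like polarizable continuum model of water. The step ends on a -38.5 kcal/mol reaction energy in electronic energy between the minima at the two ends of the path at ωB97M-V/def2-TZVP//B3LYP-D3(BJ)/ma-def2-SVP (with p functions on hydrogen) in a conductor-like polarizable continuum model of water.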